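Bonds to make and break in `C[C:6](=[O:5])[O:2][C@H:4](c1ccccc1F)[CH3:9]>>C[C:6]([OH:5])=[O:2].Fc1ccccc1[CH:4]=[CH2:9]`: H9-O5 forms, H9-C9 breaks, C4-O2 breaks. Reading the drawing further, C9-C4 rises to a double bond, O2-C6 rises to a double bond and C6-O5 drops to a single bond. H9 travels from the methyl carbon C9 to the carbonyl oxygen O5, and C4, the carbon bearing the fluorinated ring, parts from O2. At the transition state the reacting atoms H9, O5, C6, O2, C4 and C9 form a ring of six atoms. The step drawn here, read from left to right, is an ester pyrolysis (syn elimination of an acid from a carboxylic or carbonic ester).

Open questions for later me: how high is this barrier, which of several correct numbers gets that name for one and the same saddle point, and where does the count start? First the convention: barriers are counted from the reactant at its lowest located minimum; unless something else is named they are given in electronic energy, in the gas phase, at ωB97M-V/def2-TZVP//B3LYP-D3(BJ)/def2-SVP. For the saddle point the calculation gives a barrier in electronic energy above the reactant at its lowest located minimum at ωB97M-V/def2-TZVP//B3LYP-D3(BJ)/def2-SVP in the gas phase that comes to 49.8 kcal/mol.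

Now walk through the kinds of energy, one at a time. Zero-point energy comes first, and with it the step carries a barrier in electronic energy with zero-point energy above the reactant at its lowest located minimum at ωB97M-V/def2-TZVP//B3LYP-D3(BJ)/def2-SVP in the gas phase that comes to 45.5 kcal/mol. For enthalpy the calculated figure is a barrier in enthalpy above the reactant at its lowest located minimum at ωB97M-V/def2-TZVP//B3LYP-D3(BJ)/def2-SVP in the gas phase that comes to 45.5 kcal/mol. Free energy in the plain harmonic form gives a barrier in free energy (harmonic, 1 atm) above the reactant at its lowest located minimum at ωB97M-V/def2-TZVP//B3LYP-D3(BJ)/def2-SVP in the gas phase that comes to 44.7 kcal/mol. The treatment of low modes after Grimme gives each vibration an entropy between that of a harmonic oscillator and that of a free rotor, closer to the rotor the softer the vibration, while zero-point energy and enthalpy stay harmonic. With that treatment the step stands at a barrier in free energy (low modes after Grimme, 1 atm) above the reactant at its lowest located minimum at ωB97M-V/def2-TZVP//B3LYP-D3(BJ)/def2-SVP in the gas phase that comes to 45.3 kcal/mol. Last switch, the standard state, and here I note a barrier in free energy (low modes after Grimme, 1 M) above the reactant at its lowest located minimum at ωB97M-V/def2-TZVP//B3LYP-D3(BJ)/def2-SVP in the gas phase that comes to 45.3 kcal/mol. The harmonic treatment at that standard state has a barrier in free energy (harmonic, 1 M) above the reactant at its lowest located minimum at ωB97M-V/def2-TZVP//B3LYP-D3(BJ)/def2-SVP in the gas phase that comes to 44.7 kcal/mol. Worth keeping the move at the geometry method as well: going from electronic energy to free energy (low modes after Grimme, 1 M) at B3LYP-D3(BJ)/def2-SVP in the gas phase lowers the barrier, counted from the reactant at its lowest located minimum, by 4.5 kcal/mol.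

Now the starting point. The reactant is a single molecule, so no complex of two partners enters the count. Each barrier above starts from the reactant at its lowest located minimum. The path itself begins at a minimum of its own at the reactant end, and from that point the calculation has a barrier in electronic energy above the minimum at the reactant end of the path at ωB97M-V/def2-TZVP//B3LYP-D3(BJ)/def2-SVP in the gas phase that comes to 47.2 kcal/mol.

Where does the step lead? The path shows a reaction energy in electronic energy between the minima at the two ends of the path at B3LYP-D3(BJ)/def2-SVP in the gas phase that comes to 9.2 kcal/mol. It also shows a reaction energy in electronic energy between the minima at the two ends of the path at ωB97M-V/def2-TZVP//B3LYP-D3(BJ)/def2-SVP in the gas phase that comes to 10.0 kcal/mol.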